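`CC(C)(c1ccc(F)cc1)[C:6]#[CH:2].C[B:9](Cl)[Cl:5]`

C6 carries a quaternary carbon with two methyl groups and a para-fluorophenyl ring, while C2 at the alkyne end has just its hydrogen. B9 carries a methyl group and two chlorines, Cl5 among them. Drawn in full: `CC(C)(c1ccc(F)cc1)[C:6]#[CH:2].C[B:9](Cl)[Cl:5]>>CC(C)(c1ccc(F)cc1)/[C:6](=[CH:2]/[Cl:5])[B:9](C)Cl`. The step drawn here, read from left to right, is a haloboration of an alkyne, boron and the halogen adding to one side over four centres. Partner A is `[CH:2]#[C:6]C(C)(C)c1ccc(F)cc1`, which bears C2 and C6, and partner B is `C[B:9](Cl)[Cl:5]`, which bears Cl5 and B9.

Reading across the arrow, C6-B9 forms, C2-Cl5 forms and B9-Cl5 breaks. The other chlorine and the methyl group stay on boron. Open questions for me: how stretched is B9-Cl5 at the saddle point, which new bond gets going first, and which partner gives electrons?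

Geometry comes first. The saddle point has lengths of 1.74 Å for C6-B9 and 2.45 Å for C2-Cl5 and 1.97 Å for B9-Cl5 at the transition state. For comparison, the same boron-chlorine bond has a B9-Cl5 distance of 1.77 Å at the reactant end of the path.

Bond orders are Wiberg bond orders in the IAO basis and charges are IAO charges, at B3LYP-D3(BJ)/def2-SVP. How far has each bond come at the saddle point? For the new bond to boron, C6-B9 has made 62% of its change in bond order at the transition state. At the other end of the alkyne, C2-Cl5 has made 22% of its change in bond order, and for the bond being given up, B9-Cl5 has made 36% of its change in bond order. On average the three forming and breaking bonds stand at 40% of their change in bond order, and the transition state is central. As for the sequence, along the path C2-Cl5 lags behind C6-B9, and along the path C2-Cl5 and B9-Cl5 change together. Does the path pause anywhere? Along the path the bonds change in one stage.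

On to the energies. What follows is electronic energy at B3LYP-D3(BJ)/def2-TZVP on geometries from B3LYP-D3(BJ)/def2-SVP in the gas phase, with each barrier counted from the complex of the two partners, wherever nothing else is named. Which partner gives electrons? Among the frontier orbitals, the gap from the HOMO of partner B to the LUMO of partner A at B3LYP-D3(BJ)/def2-SVP, 7.8 eV, is larger than the gap from the HOMO of partner A to the LUMO of partner B at B3LYP-D3(BJ)/def2-SVP, 5.5 eV. What does bending each partner into shape cost? Here the electronic distortion energy of partner A at B3LYP-D3(BJ)/def2-SVP in the gas phase, 17.6 kcal/mol, is smaller than that of partner B, 29.5 kcal/mol.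

And the climb itself? The calculation gives a barrier that comes to 25.4 kcal/mol above the complex of the two partners, in electronic energy at B3LYP-D3(BJ)/def2-TZVP//B3LYP-D3(BJ)/def2-SVP in the gas phase. Where does the step end? The path closes with a reaction energy that comes to -7.5 kcal/mol between the minima at the two ends of the path, in electronic energy at B3LYP-D3(BJ)/def2-TZVP//B3LYP-D3(BJ)/def2-SVP in the gas phase.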